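How close can a forecast made from the drawn structures alone come to the barrier of this step?

Let us begin with what the forecaster could see, and what not. It had the structures, the bonds that change, the level, the medium and the question asked. It had no number from the calculation. Here is the reaction it looked at: `c1c(C(N[c:3]2ccc3[c:5]([cH:6]2)N(CCC3)CCN(C)C)=O)ccc(c1)-c1ccccc1.[CH3:9]>>[C:5]12[C@H:6]([C:3](C=CC=1CCCN2CCN(C)C)NC(c1ccc(cc1)-c1ccccc1)=O)[CH3:9]`. The drawing shows an attack of a small carbon radical at a carbon of a six-membered aromatic ring.

Read the drawing first. The new bond is C6-C9, between the methyl carbon C9 and the ring carbon C6. In the substrate, C6 carries a hydrogen and stands between C3, which bears the amide nitrogen, and C5, which bears the nitrogen of the second ring. In the product, C3-C6 and C6-C5 drop to single bonds, and C3 is drawn as the radical centre.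

Now follow the forecaster's reasoning. The forecaster reasoned that the spin of the adduct would reach both nitrogen-bearing carbons. It expected each nitrogen lone pair to stabilise the developing radical. The forecaster judged that losing the ring's aromatic character should impose a real electronic cost. It expected little help from polar effects, since the methyl radical should be nearly neutral. The electronic barrier should then be close to that of a plain ring position, or slightly below it. The forecaster argued that joining two molecules would cost much translational and rotational entropy. It expected that cost and the zero-point increase to come on top of the electronic barrier. The forecaster reasoned that an exothermic step should have an early transition state. It expected the forming bond to remain long there.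

Now to the calculation. Gas-phase free energy (298 K and 1 atm, Grimme's treatment of low modes) is meant, measured from the separated molecules. Structures and energies rest on OrbMol v2 (a neural network potential).

Take the height first. This step has a 15.4 kcal/mol barrier, and the blind guess of 17.5 kcal/mol for the barrier lay 2.1 kcal/mol too high. Between its two sides, the step has a reaction energy of -7.8 kcal/mol, between the separated, relaxed molecules of both sides. The path was traced from a single starting conformer.

Next comes the geometry, beginning with the ring. The substrate has C3-C6 measuring 1.38 Å at the reactant end and C6-C5 measuring 1.40 Å at the reactant end of the path. The same two bonds appear with C3-C6 at 1.41 Å at the transition state and C6-C5 measuring 1.42 Å at the saddle point. On the other side of the step we find a C3-C6 length of 1.50 Å at the product end and C6-C5 measuring 1.51 Å at the product end of the path, along with C6-C9 of length 1.55 Å at the product end of the path.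

That leaves the new bond at the saddle point, the length you will want to compare. The structure there has C6-C9 measuring 2.22 Å in the transition state, and the forecast of 2.30 Å for C6-C9 was 0.08 Å too long. The potential was built to copy ωB97M-V/def2-TZVPD. The energy of the separated reactants was raised by four tenths of a kcal/mol, to agree with DFT on related steps.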